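`C[C@@H:3]1[CH:7]=[C:2](c2cccc(C#N)c2)[CH2:1][N:9]=[N:8]1`

A: A methyl group sits on C3, which is bonded to N8. C1, bonded to N9, is a methylene end. The aryl ring with its cyano group stands on C2, next to C1, and C2 is joined to C7 by a double bond. The step as drawn is `C[C@@H:3]1[CH:7]=[C:2](c2cccc(C#N)c2)[CH2:1][N:9]=[N:8]1>>C/[CH:3]=[CH:7]/[C:2](c1cccc(C#N)c1)=[CH2:1].[N:9]#[N:8]`.

B: What kind of step is that?

A: The step drawn here, read from left to right, is a retro-Diels-Alder loss of dinitrogen from a 3,6-dihydropyridazine to a diene.

B: Which bonds have to change?

A: C3-N8 and C1-N9 break, and the two nitrogen atoms leave as one molecule. N9-N8 rises to a triple bond. C3-C7 and C2-C1 each rise to a double bond, while C7-C2 drops to a single bond.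

B: What would one expect from the structures alone?

A: The forecaster reasoned that the aryl group on C2 would extend the forming pi system into the ring and stabilise the transition state. The forecaster thought that the methyl group on C3 would make C3-N8 slightly easier to break. It reasoned that both effects would push the barrier below that of a bare ring. The forecaster expected a strongly downhill reaction because a nitrogen-nitrogen triple bond and a conjugated carbon pi system would replace two carbon-nitrogen single bonds and a nitrogen-nitrogen double bond.

B: Then how high is the saddle point?

A: Energies are given in electronic energy at ωB97M-V/def2-TZVP//B3LYP-D3(BJ)/def2-SVP in the gas phase, unless something else is named, and a barrier is counted from the reactant at its lowest located minimum. The calculation finds a barrier of 12.0 kcal/mol in electronic energy above the reactant at its lowest located minimum at ωB97M-V/def2-TZVP//B3LYP-D3(BJ)/def2-SVP in the gas phase. On the height of this saddle point, the blind forecast of 27.0 kcal/mol for the barrier in electronic energy above the reactant at its lowest located minimum at ωB97M-V/def2-TZVP//B3LYP-D3(BJ)/def2-SVP in the gas phase lies 15.0 kcal/mol over the calculated value.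

B: What do other levels give on the same structures?

A: The barrier in electronic energy above the reactant at its lowest located minimum in the gas phase, always with the saddle point and the minima on both sides as optimised at B3LYP-D3(BJ)/def2-SVP, comes to 8.7 kcal/mol at B3LYP-D3(BJ)/def2-SVP, 7.1 kcal/mol at B3LYP-D3(BJ)/def2-TZVP, 12.6 kcal/mol at ωB97X-D/6-311+G(d,p), 12.5 kcal/mol at ωB97X-D/def2-TZVP and 12.0 kcal/mol at ωB97M-V/def2-TZVP.

B: And each shift, taken from the level of the geometries?

A: Set against B3LYP-D3(BJ)/def2-SVP, B3LYP-D3(BJ)/def2-TZVP//B3LYP-D3(BJ)/def2-SVP lowers the barrier, counted from the reactant at its lowest located minimum, by 1.6 kcal/mol, both in electronic energy in the gas phase. Next, set against B3LYP-D3(BJ)/def2-SVP, ωB97X-D/6-311+G(d,p)//B3LYP-D3(BJ)/def2-SVP raises the barrier, counted from the reactant at its lowest located minimum, by 3.9 kcal/mol, both in electronic energy in the gas phase. Likewise, set against B3LYP-D3(BJ)/def2-SVP, ωB97X-D/def2-TZVP//B3LYP-D3(BJ)/def2-SVP raises the barrier, counted from the reactant at its lowest located minimum, by 3.8 kcal/mol, both in electronic energy in the gas phase.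

B: What does a continuum medium do to the climb?

A: Going from the gas phase to a conductor-like polarizable continuum model of acetonitrile at B3LYP-D3(BJ)/def2-SVP, in electronic energy, raises the barrier, counted from the reactant at its lowest located minimum, by 1.9 kcal/mol. Then, going from the gas phase to the SMD (solvation model based on density) continuum model of acetonitrile at B3LYP-D3(BJ)/def2-SVP, in electronic energy, raises the barrier, counted from the reactant at its lowest located minimum, by 2.5 kcal/mol. Also, going from the gas phase to the SMD (solvation model based on density) continuum model of toluene at B3LYP-D3(BJ)/def2-SVP, in electronic energy, raises the barrier, counted from the reactant at its lowest located minimum, by 1.3 kcal/mol.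

B: Where does the step lead?

A: The step ends with a -35.8 kcal/mol reaction energy in electronic energy between the minima at the two ends of the path at ωB97M-V/def2-TZVP//B3LYP-D3(BJ)/def2-SVP in the gas phase. The calculation also reports a -31.5 kcal/mol reaction energy in electronic energy between the minima at the two ends of the path at B3LYP-D3(BJ)/def2-SVP in the gas phase. It further has a -35.7 kcal/mol reaction energy in electronic energy between the separate, relaxed molecules of the two sides at ωB97M-V/def2-TZVP//B3LYP-D3(BJ)/def2-SVP in the gas phase. The blind forecast of -48.0 kcal/mol for the reaction energy in electronic energy between the separate, relaxed molecules of the two sides at ωB97M-V/def2-TZVP//B3LYP-D3(BJ)/def2-SVP in the gas phase lies 12.3 kcal/mol under the calculated value.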